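Student: When the furyl vinyl ketone meets cyclobutene, where along the path does the saddle point lie, and how high is it?

Let us begin with what the drawings show. The first reactant is `c1coc([C:1]([CH:2]=[CH2:4])=[O:9])c1`. Its carbonyl carbon C1 carries a furan ring on one side and the vinyl group on the other; C2 is the inner vinyl carbon, C4 the methylene end, and O9 the carbonyl oxygen. The second reactant is `C1C[CH:8]=[CH:3]1`, a ring of four carbons whose double bond joins C3 and C8; each of these two carbons has a methylene group of the same ring as its neighbour. The product is `c1coc([C:1]2=[CH:2][CH2:4][C@H:3]3CC[C@H:8]3[O:9]2)c1`. In it C4-C3 and O9-C8 are new bonds. C2-C1 rises to a double bond. C4-C2, C1-O9 and C3-C8 each drop to a single bond. The reacting atoms make up a ring of six atoms at the transition state, and the arrangement is endo.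

Now to what somebody would say who has only these drawings. The forecaster reasoned that the alkene would reach toward C4 as the electrophilic end of the enone, and that the oxygen end would close behind it. It thought of oxygen as the less reactive terminus, so C4-C3 should change before O9-C8. The forecaster nonetheless pictured a single transition state with no intermediate, so the path should run in one stage. The forecaster argued that the alkene carries no activating group and that the enone would have to give up its carbonyl conjugation, so the climb was expected to exceed that of activated cases. The forecaster judged that the reaction would release a moderate amount of energy, and it concluded that the transition state should be central.

Before any number, two conventions. On the energies, barriers are counted from the complex of the two partners; unless something else is named they are given in electronic energy, in the gas phase, at B3LYP-D3(BJ)/def2-SVP. On the electronic measures, the charges are IAO charges and the bond orders are of Wiberg's kind, in the IAO basis.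

Look now at the two contacts near the reactant end of the path, where the methylene end C4 faces C3 and the oxygen O9 faces C8: 2% into the stretch of the path in which the bonds change, the electronic energy at B3LYP-D3(BJ)/def2-SVP in the gas phase stands at 7.0 kcal/mol above the complex of the two partners; C4-C3 is 2.59 Å long (bond order 0.07), O9-C8 is 2.55 Å long (0.05).

The top of the path comes next. The calculation finds a barrier in electronic energy above the complex of the two partners at B3LYP-D3(BJ)/def2-SVP in the gas phase that comes to 18.1 kcal/mol. On the same geometries, the second level yields a barrier in electronic energy above the complex of the two partners at ωB97M-V/def2-TZVP//B3LYP-D3(BJ)/def2-SVP in the gas phase that comes to 22.5 kcal/mol. As to the height, the blind forecast of 24.0 kcal/mol for the barrier in electronic energy above the complex of the two partners at B3LYP-D3(BJ)/def2-SVP in the gas phase came out 5.9 kcal/mol too high.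

Where on the path is this top? The transition state comes at 43% of the stretch of the path in which the bonds change. Concerning its position, the blind forecast that the transition state would be central does not hold: judged by how far the bond changes have come, the transition state is early.

Next, the sequence of the two new bonds. The forecast that C4-C3 would change before O9-C8 along the path has the numbers leaning its way: the bond orders near the product end, given below, put C4-C3 ahead, though it does not lead by enough on every measure for a firm call.

What remains is the number of stages. Regarding the shape of the path, the forecast that the path would run in one stage holds: the path runs in one stage.

Finally, look at the same two contacts close to the product end, where the six-membered ring with its oxygen is closing onto the four-membered ring: 96% into the stretch of the path in which the bonds change, the electronic energy at B3LYP-D3(BJ)/def2-SVP in the gas phase stands at 18.3 kcal/mol below the complex of the two partners; C4-C3 is 1.55 Å long (bond order 0.97), O9-C8 is 1.62 Å long (0.84).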